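A: Here is the step as drawn: `[n:9]1ccc2c(oc(=O)n2C(=O)NCCCCc2ccccc2)c1.C[CH2:2][Br:8]>>C[CH2:2][n+:9]1ccc2c(c1)oc(n2C(NCCCCc1ccccc1)=O)=O.[Br-:8]`. The substrate has a six-membered ring fused to a five-membered ring. N9 stands between two ring carbons, each carrying one hydrogen, and one of these is joined to the fusion carbon that bears the ring oxygen. C2 carries a methyl group, two hydrogens and Br8.

B: So N9-C2 forms and C2-Br8 breaks. In the product N9 bears a positive charge, and bromide stands apart.

A: The step is a halide displacement at carbon by the ring nitrogen of a pyridine-type heteroarene.

B: What is the barrier, and which number deserves that name for one saddle point?

A: Let us fix the terms: gas-phase electronic energy is meant, measured from the separated molecules, except where stated. The origin of structures and energies is the neural network potential OrbMol v2. This step has a barrier of 29.6 kcal/mol in electronic energy above the separate molecules. The path was traced from one starting conformer.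

B: What about another kind of energy? The one on hand is free energy, with low modes after Grimme. What does that treatment do?

A: It places each vibration's entropy between that of a harmonic oscillator and that of a free rotor, the softer vibrations lying closer to the rotor, while zero-point energy and enthalpy remain harmonic.

B: And the figure?

A: The saddle point then shows a barrier of 42.3 kcal/mol in free energy (low modes after Grimme, 1 atm and 298 K) above the separate molecules. The barrier measured from the separate molecules goes up by 12.7 kcal/mol once free energy takes the place of electronic energy.

B: Both of those share a zero. Where else can the count begin?

A: The electronic count gives a barrier of 32.2 kcal/mol in electronic energy above the complex of both partners. The electronic barrier is 2.6 kcal/mol higher from the complex of the two partners than from the separated molecules. For free energy, the same zero carries a barrier of 34.3 kcal/mol in free energy above the complex of the two partners. The potential was fitted to ωB97M-V in def2-TZVPD.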